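I read what is drawn. `CC/[CH:8]=[N+:3](/C)[CH2-:7]` has three reacting atoms in a row: C8, N3 and C7. C8 bears an ethyl group and one hydrogen. N3 bears a methyl group and the formal plus charge. C7 is a methylene end and bears the formal minus charge. The double bond is drawn between C8 and N3. That gives me two ends of different kinds: C8 is substituted and C7 is unsubstituted.

Now the partner, `N#CC[C:2]#[CH:1]`. C1 and C2 share a triple bond. C1 is the terminal carbon and bears one hydrogen. C2 bears the cyanomethyl group, a methylene with the cyano group on it. Again I have one substituted end and one unsubstituted end.

Each end of the three-atom unit must bond to one end of the triple bond. Two bonds form, and a ring of five atoms closes: C8, N3, C7, C1 and C2. The ends can pair in two ways, and I write both down.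

One pairing: `CC/[CH:8]=[N+:3](/C)[CH2-:7].N#CC[C:2]#[CH:1]>>CC[C@@H:8]1[N:3](C)[CH2:7][CH:1]=[C:2]1CC#N`. Here C8-C2 forms and C7-C1 forms. The two substituted carbons become neighbours. This is the substituted carbon at substituted carbon path.

The other pairing: `CC/[CH:8]=[N+:3](/C)[CH2-:7].N#CC[C:2]#[CH:1]>>CC[C@H:8]1[N:3](C)[CH2:7][C:2](CC#N)=[CH:1]1`. Here C8-C1 forms and C7-C2 forms. C8 now meets the terminal carbon, and the methylene end meets the carbon with the cyanomethyl group. This is the substituted carbon at unsubstituted carbon path.

Some things are common to both products. C8-N3 drops to a single bond. The ring has a double bond between C1 and C2. N3 is drawn neutral, and C8 now bears four different groups. The products differ in one thing: where the cyanomethyl group stands relative to the ethyl group.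

That leaves my questions. How far has each new bond come at each transition state? How high is each barrier? Can I name one path from those barriers? Does anything set the two transition states apart?

I need a yardstick for progress. Bond orders are Wiberg bond orders in the IAO basis, at B3LYP-D3(BJ)/def2-SVP.

I start with the path that joins the two substituted carbons. At its saddle point I look at the bond between them, and C8-C2 has made 17% of its change in bond order at the transition state of the substituted carbon at substituted carbon path. Then I look at the bond from the methylene end to the terminal carbon, where C7-C1 has made 18% of its change in bond order.

I turn to the substituted carbon at unsubstituted carbon path. I look at the bond from the ethyl-bearing carbon to the terminal carbon, and C8-C1 has made 17% of its change in bond order at the transition state of the substituted carbon at unsubstituted carbon path. Its partner bond comes next, and C7-C2 has made 17% of its change in bond order.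

Now the heights. Unless the sentence names something else, read every energy as electronic energy at ωB97M-V/def2-TZVP on geometries from B3LYP-D3(BJ)/def2-SVP in the gas phase and every barrier as measured from the separated molecules. I put the two barriers next to each other: the barrier in electronic energy above the separated molecules at ωB97M-V/def2-TZVP//B3LYP-D3(BJ)/def2-SVP in the gas phase on the substituted carbon at unsubstituted carbon path, -1.6 kcal/mol, and that on the substituted carbon at substituted carbon path, -1.9 kcal/mol, are about the same. I take the gap between them. The barrier in electronic energy above the separated molecules at ωB97M-V/def2-TZVP//B3LYP-D3(BJ)/def2-SVP in the gas phase of the substituted carbon at substituted carbon path and that of the substituted carbon at unsubstituted carbon path lie 0.3 kcal/mol apart, which counts as about the same.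

Can I name one path from that gap? The substituted carbon at substituted carbon path and the substituted carbon at unsubstituted carbon path lie too close to name a winner.

I move on to the transition states themselves. Do the two paths differ in how their forming bonds have moved? The two paths are about the same in the mean share of their change in bond order that the two forming bonds have made and the synchronicity, all at the transition state. Inside each path, has one new bond run ahead of its partner? C7-C1 and C8-C2 are about equally far along at the transition state of the substituted carbon at substituted carbon path, and C8-C1 and C7-C2 are about equally far along at the transition state of the substituted carbon at unsubstituted carbon path. Where on the way to the ring do the saddle points stand? The transition state is early in both paths.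

Next I go to the far side of the reaction, to the two rings as drawn. How do their reaction energies compare? The reaction energy in electronic energy between the separate, relaxed molecules of the two sides at ωB97M-V/def2-TZVP//B3LYP-D3(BJ)/def2-SVP in the gas phase on the substituted carbon at unsubstituted carbon path, -90.0 kcal/mol, and that on the substituted carbon at substituted carbon path, -90.5 kcal/mol, are about the same.

One check remains, on the level that supplied the geometries: the barrier in electronic energy above the separated molecules at B3LYP-D3(BJ)/def2-SVP in the gas phase on the substituted carbon at unsubstituted carbon path, -4.6 kcal/mol, and that on the substituted carbon at substituted carbon path, -5.1 kcal/mol, are about the same.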